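`COc1ccc2c(c1)[c:6](OC(C)C)[c:4]([C:5](=[O:1])[NH:3][c:8]1ccccc1)[s+]2[O-:2]`

A: Beside C5-N3 sit the carbonyl oxygen O1 on C5, and on N3 the hydrogen H3 and a phenyl ring, joined through C8.

B: C5 itself hangs on C4 of a sulfur ring fused to a benzene ring with a methoxy group. C6, the ring neighbour of C4, carries an isopropoxy group, and the ring sulfur carries the oxygen O2. `COc1ccc2c(c1)[c:6](OC(C)C)[c:4]([C:5](=[O:1])[NH:3][c:8]1ccccc1)[s+]2[O-:2]`

A: No bond forms or breaks: this is a rotation about the carbon-nitrogen bond in an N-aryl amide.

B: Then the drawing leaves questions. Which group stands beside O1 at each end? Does the bond C5-N3 itself change, and does N3 keep its shape? Does H3 stay near O2 along the way? Do the neighbouring rings hold still?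

A: Our numbers come first. The source of the energies and geometries is OrbMol v2, which is a neural network potential.

B: Then take the ends. C8 and H3 trade places: C8 is on the side of O1 in the form it leaves, H3 in the form it reaches.

A: How does the turn run between them? At the transition state the dihedral angle O1-C5-N3-H3 comes to 67°; it is about 180° in the form it leaves and about 10° in the form it reaches. At the saddle point the torsion O1-C5-N3-C8 comes to -67°; it is about -5° in the form it leaves and about -170° in the form it reaches. At the transition state both groups on N3 lean toward O1, one on each face of the carbonyl plane.

B: And the bond? C5-N3 goes from 1.36 Å in the form it leaves to 1.44 Å in the transition state and to 1.37 Å in the form it reaches. The sum of the three bond angles at N3 is 360° in the form it leaves, about 345° at the transition state and 360° in the form it reaches. C5-C4 goes from 1.49 Å through 1.46 Å in the transition state to 1.49 Å.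

A: What becomes of H3 and O2?

B: At the saddle point the distance H3···O2 measures 3.0 Å; it is 2.0 Å in the form it leaves and 4.2 Å in the form it reaches.

A: And the rings?

B: C4-C5 turns as well on the way, and N3-C8 turns as well on the way. The tilt about C4-C5, counted from flat, is about 40° in the form it leaves, about 15° at the saddle and about 50° in the form it reaches.

A: A word on the method behind these shapes. The potential mimics ωB97M-V with def2-TZVPD.

B: What does the passage cost?

A: The zero is the first minimum, with gas-phase electronic energy, where nothing else is named.

B: The path crosses a saddle point 18.5 kcal/mol above the start in electronic energy, and the cost stands at 17.4 kcal/mol as the free energy of activation at 298 K (Grimme's treatment of low modes).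

A: One starting conformer underlies the barrier.

B: And the far end?

A: Counted from the start, the final form is 7.5 kcal/mol higher in electronic energy. In free energy at 298 K, the end minus the start is 6.4 kcal/mol. The same top gives a return barrier of 11.0 kcal/mol in electronic energy.

B: And the other route over the top?

A: Only one of the two ways over the top was followed.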